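I start with the groups on the reacting atoms. In `C[C:8](=[O:3])[C:2](c1ccncc1)=[C:9]=[O:4]`, C8 carries a methyl group and a double bond to O3. C2 sits next to C8 and carries the pyridine ring. C2 is also double-bonded to C9, and C9 is double-bonded to O4. In `C[C:10]#[C:5]C`, C5 and C10 share a triple bond, and each carries a methyl group.

The reaction as drawn: `C[C:8](=[O:3])[C:2](c1ccncc1)=[C:9]=[O:4].C[C:10]#[C:5]C>>C[c:8]1[o:3][c:10](C)[c:5](C)[c:9](=[O:4])[c:2]1-c1ccncc1`. As drawn, from left to right, this step is a [4+2] cycloaddition of an alpha-oxoketene with an alkyne to a 4H-pyran-4-one. Two bonds form, O3-C10 and C9-C5. The chain O3, C8, C2, C9 supplies four atoms. C5 and C10 supply the other two. The ring drawn in the product has six atoms. In `C[c:8]1[o:3][c:10](C)[c:5](C)[c:9](=[O:4])[c:2]1-c1ccncc1`, C9 keeps O4 and C2 keeps the pyridine ring.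

I turn to what one would expect from these structures. The forecaster reasoned that C9 would be the most electrophilic site and that the pyridine ring would pull electron density away from it. It reasoned that the methyl groups would make the alkyne carbons mildly nucleophilic. The forecaster concluded that C5 should attack C9 first. It pictured cation character at C10 and negative charge on O3. It expected O3 to capture C10 afterwards. The forecaster concluded that C9-C5 would change before O3-C10. It argued that this lag would give a path in two stages, a bond-forming stage and then a ring-closing stage. It judged that the transition state would be central. The forecaster reasoned that the alkyne would lack a heteroatom donor and that the ketene would lose its cumulated conjugation. It thought that the high reactivity of the ketene would work against those costs. It concluded that a value for the barrier should come from balancing the two.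

Now I follow the path from the reactant end. I fix the terms: the level is B3LYP-D3(BJ)/def2-SVP in the gas phase and the energies are given in electronic energy, unless something else is named; a barrier is counted from the complex of the two partners. For the bonds, the bond orders are of Wiberg's kind, in the IAO basis and the charges are IAO charges.

I check O3-C10 and C9-C5: 25% into the stretch of the path in which the bonds change, the electronic energy at B3LYP-D3(BJ)/def2-SVP in the gas phase stands at 20.3 kcal/mol above the complex of the two partners; O3-C10 is 2.43 Å long (bond order 0.07), C9-C5 is 2.05 Å long (0.32).

Where does the transition state lie? The transition state lies at 33% of the stretch of the path in which the bonds change. The blind forecast that the transition state would be central does not hold: the two forming bonds have made 26% of their change in bond order at the transition state, on average: by that measure (under 40% early, over 60% late) it is early; where it lies on the way, in per cent of the stretch, is another measure.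

How high is the climb? It comes to a 26.7 kcal/mol barrier in electronic energy above the complex of the two partners at ωB97M-V/def2-TZVP//B3LYP-D3(BJ)/def2-SVP in the gas phase. Beside it stands a 21.1 kcal/mol barrier in electronic energy above the complex of the two partners at B3LYP-D3(BJ)/def2-SVP in the gas phase. The blind forecast of 22.0 kcal/mol for the barrier in electronic energy above the complex of the two partners at B3LYP-D3(BJ)/def2-SVP in the gas phase came out 0.9 kcal/mol too high, which counts as a hit.

Do C9-C5 and O3-C10 change together or one after the other? C9-C5 is half changed at 38% of the stretch of the path in which the bonds change, and O3-C10 is half changed at 65% of that stretch. The sequence: the blind forecast that C9-C5 would change before O3-C10 along the path holds: along the path C9-C5 changes before O3-C10. The forecast that the path would run in two stages does not hold: the path runs in one stage.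

I return to C9-C5 and O3-C10: 76% into the stretch of the path in which the bonds change, the electronic energy at B3LYP-D3(BJ)/def2-SVP in the gas phase stands at 0.1 kcal/mol above the complex of the two partners; O3-C10 is 1.79 Å long (bond order 0.70), C9-C5 is 1.53 Å long (0.91).

The point at 76% of that stretch is not the path's end: its energy stands 56.6 kcal/mol above the minimum at the product end of the path. The calculation gives a reaction energy in electronic energy between the minima at the two ends of the path at B3LYP-D3(BJ)/def2-SVP in the gas phase that comes to -56.5 kcal/mol.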